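A: Start with the drawing, `C[C@@H]1OC[O:9][CH2:5]1`. It is a five-membered ring with two oxygens that share a methylene carbon. C5 is a ring carbon that carries two hydrogens, H5a and H5b. On one side it is bonded to O9, on the other to the ring carbon that bears the methyl group and the second oxygen.

B: And what is written on the product side?

A: The ring stays closed, as `C[C@@H]1OC[O+:9]=[C-:5]1`, and dihydrogen leaves. C5-H5a breaks, C5-H5b breaks, and H5a-H5b forms. C5 keeps only its two ring neighbours. It is drawn with a negative formal charge, and O9 with a positive one. C5, H5a and H5b make a ring of three atoms at the transition state.

B: What would one expect from that alone?

A: A forecaster who saw only the structures reasoned that two carbon-hydrogen bonds would be traded for a single hydrogen-hydrogen bond and a divalent carbon. It thought that the lone pair on O9 could help that carbon, and it reasoned that the saturated carbon on the other side should offer nothing of the kind. From this the forecaster expected a costly climb. The forecaster expected no intermediate on the way, so the path should have a single saddle. The forecaster argued that such a saddle should look like the products.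

B: Did it picture the two hydrogens moving alike?

A: The forecaster pictured an unsymmetrical motion in which one hydrogen would slide toward the other. It guessed that C5-H5b would change ahead of H5a-H5b.

B: Then let us walk the path. Conventions, please.

A: For the bonds, bond orders are Wiberg bond orders in the IAO basis and charges are IAO charges. For the heights, energies are given in electronic energy at B3LYP-D3(BJ)/def2-SVP in the gas phase, unless something else is named, and a barrier is counted from the minimum at the reactant end of the path.

B: Where do the three atoms stand at the start of the stretch in which the bonds change?

A: Look at the two hydrogens on C5 there: at 1% of the stretch of the path in which the bonds change the electronic energy at B3LYP-D3(BJ)/def2-SVP in the gas phase is 51.4 kcal/mol above the minimum at the reactant end of the path, with H5a-H5b at 1.43 Å (bond order 0.02), C5-H5a at 1.10 Å (0.91), C5-H5b at 1.41 Å (0.84).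

B: How high is the top?

A: The calculation gives a barrier of 84.2 kcal/mol in electronic energy above the minimum at the reactant end of the path at B3LYP-D3(BJ)/def2-SVP in the gas phase. On the same geometries it gives a barrier of 87.8 kcal/mol in electronic energy above the minimum at the reactant end of the path at ωB97M-V/def2-TZVP//B3LYP-D3(BJ)/def2-SVP in the gas phase.

B: And the guess for that height?

A: On the height, the blind forecast of 84.0 kcal/mol for the barrier in electronic energy above the minimum at the reactant end of the path at B3LYP-D3(BJ)/def2-SVP in the gas phase came out 0.2 kcal/mol too low, which counts as a hit.

B: Where on the stretch does the top sit?

A: By the calculation, the transition state lies at 40% of the stretch of the path in which the bonds change. On its position, the blind forecast that the transition state would be late does not hold: judged by how far the bond changes have come, the transition state is central.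

B: How do the hydrogens compare at that place?

A: There, C5-H5a and H5a-H5b are about equally far along at the transition state.

B: What about the sequence along the whole path?

A: On the sequence, the blind forecast that C5-H5b would change before H5a-H5b along the path stays open: the calculation does not settle it.

B: Is there any pause on the way?

A: On the shape of the path, the forecast that the path would run in one stage holds: the path runs in one stage.

B: Then show me the far end, where the pair of hydrogens should be looked at against C5.

A: Near the product end the calculation finds that at 95% of the stretch of the path in which the bonds change the electronic energy at B3LYP-D3(BJ)/def2-SVP in the gas phase is 74.1 kcal/mol above the minimum at the reactant end of the path, with H5a-H5b at 0.78 Å (bond order 0.91), C5-H5a at 1.97 Å (0.08), C5-H5b at 2.57 Å (0.06).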